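Bonds to handle in `C/[CH:3]=[CH:4]/[CH2:6][SiH:1](C)C>>C[C@@H:3]([CH:4]=[CH2:6])[SiH:1](C)C`: Si1-C3 forms and Si1-C6 breaks, and silicon moves from one end of a three-carbon allyl unit to the other. The reactant is an allylsilane. Its chain runs C6, C4, C3, with the double bond between C3 and C4 and silicon on the methylene carbon C6. C3 carries a methyl group and one hydrogen, and C4 carries one hydrogen. The methyl group on C3 and the methylene carbon C6 stand trans across the double bond. Si1 bears one hydrogen and two methyl groups. Within the chain, C4-C6 rises to a double bond and C3-C4 drops to a single bond. The product is an allylsilane as well: C3, now bonded to Si1, is a stereocentre carrying silicon, a methyl group and one hydrogen, and C4 and C6 form a terminal vinyl group with C6 as its methylene end.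

Of this reaction's class 33 reactions are computed by us and summarised on a card (the numbers of one class's reactions, counted together); each is, as drawn, a 1,3-silyl shift of an allylsilane; these reactions all start from an (E)- or (Z)-3-substituted allylsilane with three hydrogens on silicon, an (E)-3-substituted allyldimethylsilane, or an (E)-crotylsilane with two hydrogens and an aryl or tert-butyl group on silicon. A barrier counts from the minimum at the reactant end of the path; all energies are electronic, at ωB97M-V/def2-TZVP//B3LYP-D3(BJ)/def2-SVP in the gas phase. Half of the card's barriers lie under 47.1 kcal/mol, half over it; the middle eight tenths reach from 45.4 kcal/mol to 49.9 kcal/mol. The card's test on itself: each member is left out in turn and given the median of the others; the mean absolute error is 1.8 kcal/mol, and 76% of the estimates lie within two kcal/mol. The card's estimate for this reaction, made without it, comes to 47.0 kcal/mol. The barrier that the calculation finds for this reaction is 49.1 kcal/mol. This barrier lies inside the span in which eight of ten of the card's barriers lie. By 2.1 kcal/mol the estimate is too low: a miss about as large as the card's mean error, 1.8 kcal/mol. At the saddle point, in eight of ten of the card's reactions Si1-C3 measures between 2.29 Å and 2.40 Å; the card's estimate is 2.36 Å, the calculated length 2.35 Å; in eight of ten of the card's reactions Si1-C6 measures between 2.33 Å and 2.49 Å; the card's estimate is 2.39 Å, the calculated length 2.35 Å.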